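Given the step `C[S@:3]([CH2:7][C:4](Cl)=[CH2:2])=[N:8]C(=O)C1CCC1>>C[S:3][N:8](C(=O)C1CCC1)[CH2:2][C:4](Cl)=[CH2:7]`, the forecaster thought of an allyl group moving from a sulfur atom to the neighbouring nitrogen.

The step drawn here, read from left to right, is a [2,3] rearrangement of an allyl sulfilimine to an N-allyl sulfenamide.

Read from the drawing, the reactant has S3 bonded to a methyl group, to C7 and, by a double bond, to N8. C7 is a methylene carbon joined to C4, C4 bears the chlorine, and C2 is the terminal methylene carbon of the double bond to C4. N8 carries an acyl group, and that acyl group ends in a cyclobutane ring. In the product, S3 keeps only the methyl group and N8, while N8 holds the acyl group, S3 and C2. In the drawing, C7-S3 breaks, C2-N8 forms, C2-C4 and S3-N8 each drop to a single bond and C4-C7 rises to a double bond. The cyclobutane ring, the carbonyl group and the methyl group on sulfur are drawn alike on both sides.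

The forecaster reasoned that sulfur-carbon bonds are weak and long. It reasoned that forming a carbon-nitrogen single bond while relieving the ylide would make the step clearly downhill. The forecaster thought the acyl group would reduce the nucleophilicity of nitrogen somewhat. That group should also lower the energy of the product, where nitrogen would become an amide-type centre. The chlorine on C4 was thought to have little net effect on the barrier, and the methyl on sulfur was expected to be a spectator. The forecaster inferred an early transition state from that driving force. The breaking C7-S3 bond should then be only moderately stretched beyond its normal length, and the forming C2-N8 bond should still be long. For the height of the barrier the forecaster argued from the general ease of such shifts in sulfur ylides, which should need no more than gentle heating.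

Three questions then stand open for the calculation: the lengths of the two bonds at the transition state, the position of that transition state on the path, and the barrier. The geometry comes before any energy here.

The calculation locates a saddle point with a single imaginary frequency of 235i cm-1. In that mode, C2-N8 makes up 62% of the stretching of the two forming and breaking bonds in the imaginary mode, and C7-S3 makes up 38% of the stretching of the two forming and breaking bonds in the imaginary mode.

Now the two bonds, taken one at a time. For the bond to sulfur the geometry gives a C7-S3 distance of 1.87 Å at the reactant end of the path and then a C7-S3 distance of 2.41 Å at the transition state. The forecast of 2.35 Å for C7-S3 is 0.06 Å shorter than the calculated value and counts as a hit. For the bond to nitrogen the optimised structures give a C2-N8 distance of 1.46 Å at the product end of the path and a C2-N8 distance of 2.30 Å at the transition state. The forecast of 2.15 Å for C2-N8 is 0.15 Å shorter than the calculated value and counts as a hit.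

The next question needs a convention: the charges are IAO charges and the bond orders are of Wiberg's kind, in the IAO basis, at B3LYP-D3(BJ)/def2-SVP. How far have the bonds come at the saddle point? The two bonds under change have a bond order of 0.27 for C2-N8 at the transition state and a bond order of 0.40 for C7-S3. The allyl frame shows a bond order of 1.38 for C4-C7 and a bond order of 1.52 for C2-C4. C2-N8 has made 27% of its change in bond order, while C7-S3 has made 54% of its change in bond order. C7-S3 is further along than C2-N8 at the transition state. The two forming and breaking bonds have made 40% of their change in bond order on average at the transition state. The blind forecast that the transition state would be early does not hold: the saddle point is central.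

The charges set the saddle point beside the reactant, atom by atom. N8 carries -0.70 e on N8 at the reactant end of the path and then -0.57 e on N8 at the transition state. S3 carries 0.88 e on S3 at the reactant end of the path and then 0.59 e on S3 at the transition state. C2 carries -0.28 e on C2 at the reactant end of the path and then -0.22 e on C2 at the transition state. C7 carries -0.35 e on C7 at the reactant end of the path and then -0.29 e on C7 at the transition state.

What remains is the energy. Unless something else is named, barriers are counted from the reactant at its lowest located minimum and given in free energy (harmonic, 1 M), in the gas phase, at ωB97M-V/def2-TZVP//B3LYP-D3(BJ)/def2-SVP. The step as a whole carries a -18.7 kcal/mol reaction energy at ωB97M-V/def2-TZVP//B3LYP-D3(BJ)/def2-SVP in the gas phase, in free energy (harmonic, 1 M), between the reactant and the product, each at its lowest located minimum.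

Does a surrounding medium touch the barrier? Going from the gas phase to the SMD (solvation model based on density) continuum model of toluene at B3LYP-D3(BJ)/def2-SVP, in electronic energy, moves the barrier, counted from the reactant at its lowest located minimum, by 0.5 kcal/mol: the two values count as about the same. Going from the gas phase to the SMD (solvation model based on density) continuum model of acetonitrile at B3LYP-D3(BJ)/def2-SVP, in electronic energy, moves the barrier, counted from the reactant at its lowest located minimum, by 0.8 kcal/mol: the two values count as about the same.

The barrier itself remains to be set out, one method after another. The barrier in free energy (harmonic, 1 M) above the reactant at its lowest located minimum in the gas phase, always with the saddle point and the minima on both sides as optimised at B3LYP-D3(BJ)/def2-SVP, comes to 15.1 kcal/mol at B3LYP-D3(BJ)/def2-SVP, 20.7 kcal/mol at M06-2X/6-311+G(d,p), 23.5 kcal/mol at M06-2X/def2-TZVP, 18.3 kcal/mol at PBE0-D3(BJ)/def2-SVP and 24.5 kcal/mol at ωB97M-V/def2-TZVP. The blind forecast of 21.0 kcal/mol for the barrier in free energy (harmonic, 1 M) above the reactant at its lowest located minimum at ωB97M-V/def2-TZVP//B3LYP-D3(BJ)/def2-SVP in the gas phase lies 3.5 kcal/mol under the calculated value.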